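Start with what the drawing itself offers, `CC(C)=[C:1]=[C:5]=[C:6](C)[NH2:9]>>CC(C)=[C:1]1[C-:5]=[C:6](C)[NH2+:9]1`. On the left stands a chain of three cumulated double bonds. C6 at one end carries a methyl group and the amino group with N9. C1 carries no group of its own: it is bonded to C5 and to the carbon that bears two methyl groups. C5 sits between C1 and C6 and has no substituent at all. C1 lies two bonds from C6, and N9 is joined to C6. On the right, N9 and C1 are bonded: N9-C1 forms as a new bond, and C5-C1 drops to a single bond in the same step. The product holds a four-membered ring of C1, C5, C6 and N9, with a positive formal charge on N9 and a negative one on C5.

The saddle point and the minima on both sides were optimised at B3LYP-D3(BJ)/def2-SVP, and every other level here is a single point on those geometries. What has to be known before anything is said about this ring closure? How high does the saddle point stand above the open chain, and how far does that number differ from one level to another?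

Energies are given in electronic energy at B3LYP-D3(BJ)/def2-SVP in the gas phase, unless something else is named, and a barrier is counted from the minimum at the reactant end of the path. The ring closure has a barrier in electronic energy above the minimum at the reactant end of the path at B3LYP-D3(BJ)/def2-SVP in the gas phase that comes to 60.7 kcal/mol. What remains when the dispersion term is left out? The same saddle point then shows a barrier in electronic energy above the minimum at the reactant end of the path at B3LYP/def2-SVP//B3LYP-D3(BJ)/def2-SVP in the gas phase that comes to 62.1 kcal/mol. A sceptic next wants another functional and another basis set on these geometries. Here the ring closure carries a barrier in electronic energy above the minimum at the reactant end of the path at M06-2X/def2-TZVP//B3LYP-D3(BJ)/def2-SVP in the gas phase that comes to 59.7 kcal/mol. One further functional remains to ask about, on that same basis set. The last single point brings a barrier in electronic energy above the minimum at the reactant end of the path at ωB97M-V/def2-TZVP//B3LYP-D3(BJ)/def2-SVP in the gas phase that comes to 55.5 kcal/mol.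

The far end of the path deserves the same questions. How does the closed ring stand against the open chain? The step as a whole carries a reaction energy in electronic energy between the minima at the two ends of the path at B3LYP-D3(BJ)/def2-SVP in the gas phase that comes to 57.0 kcal/mol. Taken in the same order, the single points bring a reaction energy in electronic energy between the minima at the two ends of the path at B3LYP/def2-SVP//B3LYP-D3(BJ)/def2-SVP in the gas phase that comes to 58.3 kcal/mol and a reaction energy in electronic energy between the minima at the two ends of the path at M06-2X/def2-TZVP//B3LYP-D3(BJ)/def2-SVP in the gas phase that comes to 52.8 kcal/mol. The last of them brings a reaction energy in electronic energy between the minima at the two ends of the path at ωB97M-V/def2-TZVP//B3LYP-D3(BJ)/def2-SVP in the gas phase that comes to 49.3 kcal/mol.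

What separates each barrier from the one at the geometry's own level? Begin with the dispersion term. At B3LYP-D3(BJ)/def2-SVP, in electronic energy, the D3(BJ) dispersion term lowers the barrier, counted from the minimum at the reactant end of the path, by 1.4 kcal/mol. And the second functional with its basis set? Set against B3LYP-D3(BJ)/def2-SVP, M06-2X/def2-TZVP//B3LYP-D3(BJ)/def2-SVP moves the barrier, counted from the minimum at the reactant end of the path, by 1.0 kcal/mol, which counts as about the same, both in electronic energy in the gas phase. That leaves the third single point. Set against B3LYP-D3(BJ)/def2-SVP, ωB97M-V/def2-TZVP//B3LYP-D3(BJ)/def2-SVP lowers the barrier, counted from the minimum at the reactant end of the path, by 5.1 kcal/mol, both in electronic energy in the gas phase.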